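Start with the groups at the reacting atoms, straight off the drawing: `Clc1cccc([C:2]([CH:3]=[C:9]=[O:6])=[O:7])c1.C[C:8]#[C:1]C>>C[c:8]1[o:7][c:2](-c2cccc(Cl)c2)[cH:3][c:9](=[O:6])[c:1]1C`. In `[O:6]=[C:9]=[CH:3][C:2](=[O:7])c1cccc(Cl)c1`, C2 carries an aryl ring, a phenyl with chlorine meta to the point of attachment, and C2 is double-bonded to O7, the ketone oxygen. Next to C2 stands C3, which bears one hydrogen and is double-bonded to C9. C9 is double-bonded to O6, so C3, C9 and O6 make up the ketene unit, and the ketone carbon C2 is attached directly to its C3 end. C9 carries no substituent beyond C3 and O6. The other partner, `C[C:8]#[C:1]C`, is a symmetric alkyne: C8 and C1 are joined by the triple bond, and each carries one methyl group and nothing else. The two alkyne carbons are alike as drawn, and the labels only say which one meets which atom of the ketene partner.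

As drawn, from left to right, this step is a [4+2] cycloaddition of an alpha-oxoketene with an alkyne to a 4H-pyran-4-one.

Now the account, atom by atom. Two bonds form: O7-C8 joins the ketone oxygen to one alkyne carbon, and C9-C1 joins the ketene carbon that carries O6 to the other alkyne carbon. No bond breaks as drawn; everything else is a change of bond order inside the same chain of atoms. C2-C3, a single bond in the ketene partner, rises to a double bond. O7-C2 drops to a single bond, and C3-C9 drops to a single bond as well. C8-C1, the triple bond of the alkyne, is a double bond in the drawn product. O6-C9 is drawn double on both sides.

Now count the ring of `C[c:8]1[o:7][c:2](-c2cccc(Cl)c2)[cH:3][c:9](=[O:6])[c:1]1C`: O7, C8, C1, C9, C3 and C2, six atoms. Walking round it, O7 stands between C8 and C2, and C9 stands between C1 and C3. The substituents stay where they were: C8 and C1 each keep their methyl group, C2 keeps the aryl ring, C3 keeps its hydrogen, and O6 stays on C9 as the ring ketone oxygen.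

Energies are electronic, at B3LYP-D3(BJ)/def2-SVP in the gas phase, counted from the complex of the two partners; how far a bond has come means the share made of its change in Wiberg bond order between the path's two ends. The barrier comes to 20.6 kcal/mol, the reaction energy to -53.7 kcal/mol. The saddle point has O7-C8 at 2.40 Å (bond order 0.10) and C9-C1 at 1.87 Å (bond order 0.48). At the saddle point the two forming bonds have come 28% of their way on the mean; its class, 102 steps computed alike, has a median of 24%, with eight of ten from 15% to 27%: this step lies at the upper edge of that span, within a point of its end. Cut in two at their median reaction energy, -58.8 kcal/mol, these steps part so: the more downhill half has its saddle points at a median of 21%, the other half at 26%: in this class the bonds have come less far at the saddle points of the more downhill steps; this step is of the less downhill half. Beside two other classes computed alike, from the most downhill on, each with its median reaction energy and the median of how far the bonds have come at its saddle points: this step's class, 102 steps: -58.8 kcal/mol, 24%; a [2+2] cycloaddition of two ketenes to a 4-alkylidene beta-lactone (the diketene type), 245 steps: -30.7 kcal/mol, 33%; an azide-tetrazole ring closure, 383 steps: +0.9 kcal/mol, 36%. In 0 of every 100 steps of this step's class the bond that stands in O7-C8's place is further along at the saddle point than the one in C9-C1's, in 81 the other way round; in 19 the two are level or no call can be made; in this step C9-C1 is the further along. A next step of this step's class has 9 points to allow for around the class's median: eight of ten or more of its steps keep within that; less far the more downhill that next step is. At the more reliable ωB97M-V/def2-TZVP the median reaction energy for the azide-tetrazole ring closure would be about -5 kcal/mol in place of +0.9 kcal/mol, so over half of the steps counted for it are downhill, not uphill.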